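The step is drawn as `[CH2:1]=[N+:6]=[N-:9].C[CH:7]=[S:3]>>C[C@@H:7]1[N:9]=[N:6][CH2:1][S:3]1`. C1 is a methylene end with two hydrogens, joined by a double bond to N6. N6 bears the formal positive charge, and the terminal N9 bears the formal negative charge and no substituent. C7 carries a methyl group and one hydrogen and is double-bonded to S3, which has no other substituent. Partner A is `[CH2:1]=[N+:6]=[N-:9]`, which bears C1, N6 and N9, and partner B is `C[CH:7]=[S:3]`, which bears S3 and C7. The step drawn here, read from left to right, is a 1,3-dipolar cycloaddition of a diazo compound to a thiocarbonyl group.

Two new bonds form, C1-S3 and N9-C7, and they close a five-membered ring. C1-N6 drops to a single bond, and S3-C7 drops to a single bond. N6-N9 is drawn double on both sides. In the product, C1 keeps its two hydrogens and C7 keeps its methyl group and its hydrogen.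

How long are the two forming bonds at the transition state? At this saddle point, with a single imaginary frequency of 331i cm-1, the reacting atoms form a ring of five atoms, and the optimised structure has 2.48 Å for C1-S3 and 2.26 Å for N9-C7 at the transition state. The path then arrives at C1-S3 measuring 1.84 Å at the product end of the path and N9-C7 measuring 1.48 Å. Charges are IAO charges and bond orders are Wiberg bond orders in the IAO basis, at B3LYP-D3(BJ)/def2-SVP. How far has each new bond come? C1-S3 has covered 31% of the way to its product bond order at the transition state, and N9-C7 has covered 28% of the way to its product bond order. C1-S3 and N9-C7 are about equally far along at the transition state. For the bonds already present in the two partners, the calculation finds C1-N6 with a bond order of 1.35 at the transition state, S3-C7 with a bond order of 1.59 and N6-N9 with a bond order of 2.28. Where does this point lie between the two ends of the path? This is an early transition state, and the path has a single stage.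

Which partner gives up electrons on the way there? Partner A has given up 0.16 e of charge at the transition state, and partner B has taken up 0.16 e of charge at the transition state. Among the frontier orbitals, the gap from the HOMO of partner B to the LUMO of partner A at B3LYP-D3(BJ)/def2-SVP, 4.6 eV, is larger than the gap from the HOMO of partner A to the LUMO of partner B at B3LYP-D3(BJ)/def2-SVP, 4.0 eV.

How high is the climb, and where does the step end? The level is ωB97M-V/def2-TZVP//B3LYP-D3(BJ)/def2-SVP in the gas phase and the energies are given in electronic energy, unless something else is named; a barrier is counted from the complex of the two partners. The transition state stands at a 7.3 kcal/mol barrier in electronic energy above the complex of the two partners at ωB97M-V/def2-TZVP//B3LYP-D3(BJ)/def2-SVP in the gas phase. The step closes with a reaction energy in electronic energy between the minima at the two ends of the path at ωB97M-V/def2-TZVP//B3LYP-D3(BJ)/def2-SVP in the gas phase that comes to -34.2 kcal/mol.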